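At the reactant end of the path stand the two partners of this reaction, drawn with labels on the reacting atoms: `O=C1CC[N+:2](=[CH2:8])[N-:7]1.C[N:6]=[CH2:4]>>C[N:6]1[N:7]2C(=O)CC[N:2]2[CH2:8][CH2:4]1`. The step drawn here, read from left to right, is a 1,3-dipolar cycloaddition of an azomethine imine to an imine. This way round is computed here as a rival to the other one; whether partners of these two kinds take it in an experiment is not said here.

Take the dipole `[CH2:8]=[N+:2]1CCC(=O)[N-:7]1` as drawn. Its ring has five members: a carbonyl carbon, two ring methylene carbons and two nitrogens. N2 bears the formal positive charge and a double bond to the exocyclic methylene carbon C8. N7 bears the formal negative charge and is bonded to N2 and to the carbonyl carbon. The partner `[CH2:4]=[N:6]C` is an imine: C4 is a methylene carbon, double-bonded to N6, and N6 bears a methyl group.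

Reading the two sides of the arrow, C8-C4 forms and N7-N6 forms, a new bond at each end of the dipole. C8-N2 drops to a single bond, and C4-N6 drops to a single bond. The new ring holds N2, N7, N6, C4 and C8. The product `C[N:6]1[CH2:4][CH2:8][N:2]2CCC(=O)[N:7]12` has two five-membered rings that share a nitrogen-nitrogen bond, and one of them is the ring already present in the dipole. The methyl group stays on N6. The transition state computed for this step has the endo shape: the methyl group on N6, the imine's nitrogen, points to the side of the dipole's middle atom, N2. All of this can be read off the drawing; what it leaves open is what the calculation has to supply.

In what follows, barriers are counted from the complex of the two partners; unless something else is named they are given in electronic energy, in the gas phase, at B3LYP-D3(BJ)/def2-SVP. For the bonds, the bond orders are of Wiberg's kind, in the IAO basis.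

The pairs of atoms to watch along the path are C8 with C4 and N7 with N6: 1% into the stretch of the path in which the bonds change, the electronic energy at B3LYP-D3(BJ)/def2-SVP in the gas phase stands at 10.7 kcal/mol above the complex of the two partners; C8-C4 is 2.59 Å long (bond order 0.07), N7-N6 is 2.74 Å long (0.04).

Where does the transition state lie? The transition state lies at 39% of the stretch of the path in which the bonds change. Judged by how far the bond changes have come at the transition state, 41% on average (under 40% early, over 60% late), the transition state is central; the per cent of the stretch says where it lies on the way, which is another measure.

How high does it stand? The climb to it comes out as a barrier of 25.0 kcal/mol in electronic energy above the complex of the two partners at B3LYP-D3(BJ)/def2-SVP in the gas phase. Beside it stands a barrier of 29.7 kcal/mol in electronic energy above the complex of the two partners at ωB97M-V/def2-TZVP//B3LYP-D3(BJ)/def2-SVP in the gas phase.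

The path runs in one stage. Do C8-C4 and N7-N6 change together, or one after the other? Along the path N7-N6 lags behind C8-C4. On the same stretch, C8-C4 is half changed at 36% of the stretch of the path in which the bonds change, and N7-N6 is half changed at 64% of that stretch.

The atoms to look at next are N7 and N6, with C8 and C4 beside them: 74% into the stretch of the path in which the bonds change, the electronic energy at B3LYP-D3(BJ)/def2-SVP in the gas phase stands at 16.8 kcal/mol above the complex of the two partners; C8-C4 is 1.57 Å long (bond order 0.93), N7-N6 is 1.95 Å long (0.60). At 74% of that stretch the path is not yet at its end: the energy there lies 19.3 kcal/mol above the minimum at the product end of the path. The step as a whole carries a reaction energy in electronic energy between the minima at the two ends of the path at B3LYP-D3(BJ)/def2-SVP in the gas phase that comes to -2.5 kcal/mol.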